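`CC(C)(C)OC(=O)[CH2:9][C:2](=O)[N:3]=[N+:4]=[N-:1]`

On the left of the arrow, a methylene carbon, C9, stands between two carbonyl carbons: one belongs to a tert-butyl ester, and the other, C2, carries an azide chain. The reaction as drawn is `CC(C)(C)OC(=O)[CH2:9][C:2](=O)[N:3]=[N+:4]=[N-:1]>>CC(C)(C)OC(=O)[CH2:9][N:3]=[C:2]=O.[N:4]#[N:1]`. The step drawn here, read from left to right, is a Curtius rearrangement.

The reactant is an acyl azide with one molecule on its side of the arrow, and two stand on the other. C2 bears a double-bonded oxygen, C9 and N3, and it has no hydrogen. C9 bears two hydrogens, C2 and the ester carbonyl carbon. The azide chain runs from N3 through N4 to N1: N3 is single-bonded to C2 and double-bonded to N4, N4 carries a formal plus charge, and N1 at the end carries a formal minus charge. The tert-butyl group is attached through the single-bonded oxygen of the ester, and no bond of the ester group stands among those that change.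

Two bonds break in this step. C9-C2 is lost, which takes the methylene carbon off the carbonyl carbon. N3-N4 breaks, which cuts N4 and N1 away from the organic part as a molecule of their own. One new bond forms, C9-N3, so the methylene carbon, with its ester, is now bound to nitrogen. The products are the isocyanate `CC(C)(C)OC(=O)[CH2:9][N:3]=[C:2]=O`, in which C2-N3 has risen to a double bond, and dinitrogen, `[N:4]#[N:1]`, in which N4-N1 is a triple bond. Neither product is drawn with a formal charge.

Counted from the reactant at its lowest located minimum: electronic energies, gas phase, geometries from B3LYP-D3(BJ)/def2-SVP throughout. The barrier of this step: 36.7 kcal/mol at B3LYP/def2-SVP; 36.8 kcal/mol at B3LYP-D3(BJ)/def2-SVP; the move, +0.1 kcal/mol. Eight of ten of the 203 steps of its class computed alike show a move between -0.2 kcal/mol and +0.6 kcal/mol, with a median of +0.3 kcal/mol: this step lies inside that span. A small median move, +0.3 kcal/mol: on a next step of this class computed alike allow for 0.5 kcal/mol around the barrier at B3LYP/def2-SVP with the median added: so near the sum came to the barrier at B3LYP-D3(BJ)/def2-SVP in eight of ten or more of these steps. For this step the sum is 37.0 kcal/mol and the barrier at B3LYP-D3(BJ)/def2-SVP 36.8 kcal/mol: 0.2 kcal/mol apart, within the allowance. B3LYP-D3(BJ)/def2-SVP puts this step's barrier too high: on the same geometries ωB97M-V/def2-TZVP gives 28.3 kcal/mol.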